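Do the two new ring bonds of this step grow at one pace, or does one of them run ahead of the other? The step as drawn is `O=[C:8]=[C:9](F)F.CC(=O)O[C:1]#[C:4]C(F)(F)F>>CC(=O)O[C:1]1=[C:4](C(F)(F)F)[C:9](F)(F)[C:8]1=O`. As drawn, from left to right, this step is a [2+2] cycloaddition of a ketene with an alkyne to a cyclobutenone. Partner A is `O=[C:8]=[C:9](F)F`, which bears C8 and C9, and partner B is `CC(=O)O[C:1]#[C:4]C(F)(F)F`, which bears C1 and C4.

In partner A, C8 is the carbonyl carbon and C9 bears two fluorine atoms. In partner B, C1 bears the acetoxy group and C4 bears the trifluoromethyl group. Two bonds form, C9-C4 and C8-C1. C9-C8 drops to a single bond, and C1-C4, a triple bond in partner B, is drawn as a double bond in the product. The product is a four-membered ring of carbon atoms that keeps the carbonyl group and both fluorine atoms. Neither partner is symmetric about its reacting pair: C8 and C9 differ, as do C1 and C4, so the two new bonds join different kinds of carbon. Does C8 reach C1 at the same pace as C9 reaches C4? And which partner gives electrons to the other?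

How far apart do the reacting carbons still stand at the saddle point? The forming bonds measure 2.85 Å for C9-C4 and 2.00 Å for C8-C1 at the transition state. For scale, the finished ring has a C9-C4 distance of 1.52 Å at the product end of the path and a C8-C1 distance of 1.51 Å.

How much bonding has built up across each gap? The bond orders are of Wiberg's kind, in the IAO basis and the charges are IAO charges, at B3LYP-D3(BJ)/def2-SVP. The new bonds carry a C9-C4 bond order of 0.08 at the transition state and a C8-C1 bond order of 0.30. What of the bonds already present in the partners? They show a C9-C8 bond order of 1.46 and a C1-C4 bond order of 2.33. How far has each new bond come on its way to the product? C9-C4 has covered 9% of the way to its product bond order, and C8-C1 has covered 31% of the way to its product bond order. The step has a synchronicity of 0.44 at the transition state. Along the path C9-C4 lags behind C8-C1. Does anything lie between the partners and the product on this path? The path runs in two stages through a single transition state, with no minimum between them. Where does the saddle point lie between the two ends? The saddle point is early.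

Now the energies. The level is ωB97X-D/def2-TZVP//B3LYP-D3(BJ)/def2-SVP in the gas phase, the energies are given in electronic energy and a barrier is counted from the complex of the two partners, unless something else is named. Do the frontier orbitals single out one direction of electron flow? The gap from the HOMO of partner A to the LUMO of partner B at B3LYP-D3(BJ)/def2-SVP, 5.3 eV, and the gap from the HOMO of partner B to the LUMO of partner A at B3LYP-D3(BJ)/def2-SVP, 5.2 eV, are about the same. Charge transfer gives the direction: partner A has taken up 0.12 e of charge at the transition state. C8 carries 0.33 e on C8 at the reactant end of the path and then 0.27 e on C8 at the transition state. C4 carries -0.17 e on C4 at the reactant end of the path and then -0.09 e on C4 at the transition state.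

How high is the climb to this saddle point? The calculation gives a barrier of 16.6 kcal/mol at ωB97X-D/def2-TZVP//B3LYP-D3(BJ)/def2-SVP in the gas phase, in electronic energy, above the complex of the two partners. Where does the step end? The path closes with a reaction energy of -77.9 kcal/mol at ωB97X-D/def2-TZVP//B3LYP-D3(BJ)/def2-SVP in the gas phase, in electronic energy, between the minima at the two ends of the path.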